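The labels in `[N-:7]=[N+:5]=[O:2].COC(=O)C1=CC(=O)[CH:8]=[CH:6]C1=O>>COC(=O)C1=CC(=O)[C@@H:8]2[N:7]=[N:5][O:2][C@@H:6]2C1=O` name the job: O2-C6 and N7-C8 are new bonds, O2-N5 drops to a single bond, and C6-C8 drops to a single bond. The step drawn here, read from left to right, is a 1,3-dipolar cycloaddition of nitrous oxide to an alkene.

Nitrous oxide is drawn as a chain of three atoms, with double bonds from the middle nitrogen N5 to the end nitrogen N7 and to the oxygen O2. N5 carries a formal plus charge and N7 a formal minus charge, while O2 has no charge drawn. The other molecule is a benzoquinone: a six-membered carbon ring with two ketone groups opposite each other and two carbon-carbon double bonds. One of these double bonds is C6-C8, and C6 and C8 each bear one hydrogen. The other double bond has a methyl ester group on one of its carbons and a hydrogen on the other. C6 stands next to the ketone carbon that is bonded to the ester-bearing ring carbon. C8 stands next to the second ketone carbon, which is bonded to the ring carbon with the hydrogen.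

The oxygen end O2 bonds to C6, and the nitrogen end N7 bonds to C8. N7-N5 is drawn as a double bond on both sides of the arrow. The ester-bearing double bond, both ketone groups and the ester group are drawn unchanged.

The product has a new ring running C6, O2, N5, N7, C8 and back to C6, sharing C6-C8 with the carbon ring. C6 now bears O2 and its hydrogen, C8 bears N7 and its hydrogen, and both are drawn as stereocentres. The formal charges are gone.

B3LYP-D3(BJ)/def2-SVP, gas phase, for energies, geometries and harmonic frequencies alike; in this class two molecules meet at the saddle point, and both barriers count from the separated molecules. Vibrations keep half a quantum each even at absolute zero: the zero-point energy; its change on the way to the saddle point goes into the barrier. In electronic energy 25.7 kcal/mol, with zero-point energy 26.3 kcal/mol: this reaction's correction comes to +0.6 kcal/mol. In the 76 reactions counted for this class the median correction is +0.8 kcal/mol, four in five from +0.5 kcal/mol to +1.1 kcal/mol. What to try on a further reaction of the class: add 0.8 kcal/mol, allow a margin of 0.3 kcal/mol; at least four cases in five stayed inside that. For this reaction the sum is 26.5 kcal/mol, the computed barrier 26.3 kcal/mol: a gap of 0.2 kcal/mol, inside the margin.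

How often such an estimate holds was counted on some computed cases of the class; for further cases it may hold less often.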